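`C[C@H:6](Br)[C:3](=[O:9])[CH:2]=[N+:8]=[N-:7]`

C6 of the reactant carries a methyl group, a bromine atom and a hydrogen atom, and its remaining bond runs to the carbonyl carbon C3, which is doubly bonded to O9. The other neighbour of C3 is C2, a carbon with one hydrogen atom and a double bond to N8 of the diazo group; N8 bears a formal positive charge and the terminal N7 a formal negative charge. The atoms C6, C3, C2, N8 and N7 form an open chain with O9 as a branch on C3, and no ring is drawn on either side of the arrow. The step is drawn as `C[C@H:6](Br)[C:3](=[O:9])[CH:2]=[N+:8]=[N-:7]>>C[C@H:6](Br)[CH:2]=[C:3]=[O:9].[N:8]#[N:7]`. As drawn, from left to right, this step is a Wolff rearrangement. One molecule goes in and two come out. C6-C3 breaks and C6-C2 forms, so C6 moves with its methyl group, bromine atom and hydrogen atom from C3 to the adjacent C2. C2-N8 breaks as well, which detaches N8 and N7 from the carbon skeleton. N8-N7 rises to a triple bond, and the departing pair is neutral dinitrogen, with neither formal charge left. C3-C2 rises to a double bond. O9 is drawn doubly bonded to C3 on both sides of the arrow. The new organic molecule is a ketene: C2 bears C6, its hydrogen atom and the double bond to C3, and C3 bears two double bonds, to C2 and to O9. The bromine atom stays on C6, and no hydrogen atom changes its carbon. C6 remains a stereocentre, drawn with the same stereo mark, C2 standing in the position that C3 held in the neighbour order. Electronic energies in the gas phase, barriers from the reactant at its lowest located minimum; both levels on geometries from B3LYP-D3(BJ)/def2-SVP. -4.2 kcal/mol: by so much this step's barrier moves from M06-2X/def2-TZVP, 39.4 kcal/mol, to ωB97M-V/def2-TZVP, 35.2 kcal/mol. Of its class 101 steps are computed alike: for them that move has a median of -4.0 kcal/mol, and eight of ten lie between -4.3 kcal/mol and -3.7 kcal/mol: this step lies inside that span. Add the class's median to a barrier at M06-2X/def2-TZVP: in eight of ten or more of these steps the sum lay within 0.3 kcal/mol of the barrier at ωB97M-V/def2-TZVP; on a next step of the class allow for as much. For this step too the sum came within the allowance: 35.4 kcal/mol, 0.2 kcal/mol from its barrier at ωB97M-V/def2-TZVP; without the median added the miss is 4.2 kcal/mol; this step is itself among the 101 steps counted.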